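Which groups sit on the reacting atoms in `CC[C:6]#[N+:8][CH2-:5].C[N:2]=[CH2:1]>>CC[C:6]1=[N:8][CH2:5][N:2](C)[CH2:1]1`? You find an ethyl group on C6 and a methyl group on N2, while C1 and C5 are unsubstituted methylene carbons. As drawn, from left to right, this step is a 1,3-dipolar cycloaddition of a nitrile ylide to an imine. What does each molecule bring? The ylide `[CH2-:5][N+:8]#[C:6]CC` is an open chain: C5 carries the formal negative charge, N8 the formal positive charge, and N8 is joined to C6 by a triple bond. The imine `[CH2:1]=[N:2]C` has its double bond between C1 and N2. Which bonds change? C6-C1 forms, joining one end of the ylide to the imine carbon. C5-N2 forms, joining the other end to the imine nitrogen, and C1-N2 drops to a single bond. What is new in `CC[C:6]1=[N:8][CH2:5][N:2](C)[CH2:1]1`? You now have a five-membered ring with no formal charges, in which C6 bears a double bond to N8 and N2 bears three single bonds.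

Both barriers count from the separated molecules, at B3LYP-D3(BJ)/def2-SVP, with geometries and harmonic frequencies of that level, as ideal gases at 298.15 K and 1 atm each; in this class two molecules meet at the saddle point. Zero-point energy, thermal enthalpy and entropy all change on the way up; the first two changes, and minus the temperature times the third, make the electronic barrier a free energy of activation. In free energy the barrier of this step reads 15.8 kcal/mol, in electronic energy 2.6 kcal/mol: they differ by the correction, +13.2 kcal/mol. At the saddle point the two partners travel and tumble as one body; the free motion that is lost shows in the entropy term, +12.3 kcal/mol by itself. 30 steps counted for the class: a median correction of +13.4 kcal/mol, four in five between +12.9 kcal/mol and +14.8 kcal/mol; this step's correction lies inside that range. On a further step of the class add 13.4 kcal/mol to the electronic barrier and keep a margin of 1.4 kcal/mol: that held in at least four of five counted steps. The rule's answer for this step is 16.0 kcal/mol, the calculated barrier 15.8 kcal/mol; they part by 0.2 kcal/mol: inside the margin.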